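How far along its path does the saddle point of this step lie, and where does that put it among steps of its own kind?

Let us take it slowly and begin with what is drawn, above all the groups on and next to the reacting atoms: `[CH2:8]=[S+:9][O-:4].COC(=O)[CH:1]=[CH2:6]>>COC(=O)[C@H:1]1[CH2:8][S:9][O:4][CH2:6]1`. On the left stands a chain of three heavy atoms. C8 is a methylene end: it carries two hydrogens and is double-bonded to S9. S9 bears the formal positive charge and has no substituent beyond C8 and O4. O4 is a terminal oxygen with the formal negative charge. The second molecule is an alkene with an ester group. C1 bears one hydrogen and, directly attached, the carbonyl carbon of a methyl ester. C6, the other alkene carbon, is a methylene end with two hydrogens. So the ester group on C1 is the one substituent on the five reacting atoms.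

The step drawn here, read from left to right, is a 1,3-dipolar cycloaddition of a sulfine (a thiocarbonyl oxide) to an alkene.

Now let us read the bonds off the labels. C8 of the sulfine ends up joined to C1, the carbon with the ester group, so C8-C1 is a new bond. O4 ends up joined to C6, the unsubstituted methylene end, so O4-C6 is a new bond as well. These are the two bonds that form, and they belong to the same step. C8-S9, double on the left, drops to a single bond. C1-C6, the alkene double bond, drops to a single bond too. S9-O4 is drawn as a single bond on both sides, and the product shows no formal charge on S9 or O4.

Walk around the product: C1, C8, S9, O4, C6 and back to C1. That is a five-membered ring with sulfur and oxygen as neighbours. The ester group stays on C1, and C8 and C6 are the ring methylene groups, C8 bonded to sulfur and C6 bonded to oxygen.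

In the calculation, the reacting atoms form a ring of five atoms at the saddle point, and the shape there is endo, with the ester carbonyl group s-trans to the C1-C6 double bond. The path was followed from that saddle point down to both ends, so each bond can be measured along it.

A bond's progress is the share made of its change in Wiberg bond order from end to end of the path; the energies, electronic, in the gas phase, at B3LYP-D3(BJ)/def2-SVP, count from the complex of the two partners. The step has a barrier of 13.9 kcal/mol and a reaction energy of -36.9 kcal/mol. The saddle point in numbers: C8-C1 2.29 Å (bond order 0.34) and O4-C6 2.05 Å (bond order 0.39). The 299 steps of its class, computed alike, have a median of 37% for how far the two forming bonds have come at the saddle point, and eight of ten lie between 33% and 39%; here it is 36% on the mean: this step lies inside that span. Of these steps the half with a reaction energy of -30.6 kcal/mol or under has its saddle points at a median of 36%, the other half at 38%: in this class the bonds have come less far at the saddle points of the more downhill steps; this step is of the more downhill half. Three classes computed alike, in the order of their median reaction energies, each with that median and with the median of how far the bonds have come at its saddle points: 223 steps of the kind a 1,3-dipolar cycloaddition of a nitrone to an alkyne: -43.3 kcal/mol, 31%; this step's own class, 299 steps: -30.6 kcal/mol, 37%; 71 steps of the kind a 1,3-dipolar cycloaddition of nitrous oxide to an alkene: +0.9 kcal/mol, 42%. A basis as small as def2-SVP describes oxidised sulfur poorly. On the same geometries the more reliable ωB97M-V/def2-TZVP gives this step a barrier of 22.2 kcal/mol and a reaction energy of -30.6 kcal/mol. At ωB97M-V/def2-TZVP the median reaction energy for this step's class would be about -27 kcal/mol in place of -30.6 kcal/mol. At ωB97M-V/def2-TZVP the median reaction energy for the 1,3-dipolar cycloaddition of nitrous oxide to an alkene would be about -5 kcal/mol in place of +0.9 kcal/mol, so over half of the steps counted for it are downhill, not uphill.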